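How far does the barrier of this rearrangement depend on the level of theory?

Let us begin with the drawing: `c1ccc([C:1]([O:9][CH2:8][CH:5]=[CH2:7])=[S:2])cc1>>c1ccc([C:1](=[O:9])[S:2][CH2:7][CH:5]=[CH2:8])cc1`. On the left, C1 carries the phenyl ring, a double bond to S2 and a single bond to O9. O9 carries the allyl group through its methylene carbon C8. C8 is bonded to C5, and C5 is joined by a double bond to the terminal carbon C7. Now read across to the right. The phenyl ring stays on C1. S2-C7 forms and O9-C8 breaks. C1-O9 rises to a double bond, and S2-C1 drops to a single bond. C8-C5 rises to a double bond, and C5-C7 drops to a single bond.

The step drawn here, read from left to right, is a concerted [3,3] rearrangement of an O-allylic thiono compound to the S-allylic thiolo compound.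

The saddle point and the minima on both sides were optimised at B3LYP-D3(BJ)/def2-SVP in the gas phase. At that saddle point the reacting atoms S2, C1, O9, C8, C5 and C7 form a ring of six atoms, in the chair shape. Two questions are open: how high is the barrier at the level of those geometries, and what do the other levels give for the same structures?

For all that comes now, energies are given in electronic energy at B3LYP-D3(BJ)/def2-SVP in the gas phase, unless something else is named, and a barrier is counted from the reactant at its lowest located minimum. The calculation places the step at a barrier of 28.3 kcal/mol in electronic energy above the reactant at its lowest located minimum at B3LYP-D3(BJ)/def2-SVP in the gas phase. The step as a whole comes with a -10.9 kcal/mol reaction energy in electronic energy between the separate, relaxed molecules of the two sides at B3LYP-D3(BJ)/def2-SVP in the gas phase.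

Now the single points on those geometries, starting with the two levels that share a basis set with the optimisation. What comes out at B3LYP/def2-SVP? Here the step has a barrier of 31.7 kcal/mol in electronic energy above the reactant at its lowest located minimum at B3LYP/def2-SVP//B3LYP-D3(BJ)/def2-SVP in the gas phase. Its two sides are set apart by a -9.7 kcal/mol reaction energy in electronic energy between the separate, relaxed molecules of the two sides at B3LYP/def2-SVP//B3LYP-D3(BJ)/def2-SVP in the gas phase. Set against B3LYP-D3(BJ)/def2-SVP, B3LYP/def2-SVP//B3LYP-D3(BJ)/def2-SVP raises the barrier, counted from the reactant at its lowest located minimum, by 3.4 kcal/mol, both in electronic energy in the gas phase.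

And at ωB97X-D/def2-SVP? This single point yields a barrier of 34.5 kcal/mol in electronic energy above the reactant at its lowest located minimum at ωB97X-D/def2-SVP//B3LYP-D3(BJ)/def2-SVP in the gas phase. For the two sides it yields a -10.5 kcal/mol reaction energy in electronic energy between the separate, relaxed molecules of the two sides at ωB97X-D/def2-SVP//B3LYP-D3(BJ)/def2-SVP in the gas phase. Set against B3LYP-D3(BJ)/def2-SVP, ωB97X-D/def2-SVP//B3LYP-D3(BJ)/def2-SVP raises the barrier, counted from the reactant at its lowest located minimum, by 6.2 kcal/mol, both in electronic energy in the gas phase.

Two levels remain, each with a basis set of its own. Take M06-2X/6-311+G(d,p) next, which brings a barrier of 32.6 kcal/mol in electronic energy above the reactant at its lowest located minimum at M06-2X/6-311+G(d,p)//B3LYP-D3(BJ)/def2-SVP in the gas phase. The two sides then stand at a -10.8 kcal/mol reaction energy in electronic energy between the separate, relaxed molecules of the two sides at M06-2X/6-311+G(d,p)//B3LYP-D3(BJ)/def2-SVP in the gas phase. Set against B3LYP-D3(BJ)/def2-SVP, M06-2X/6-311+G(d,p)//B3LYP-D3(BJ)/def2-SVP raises the barrier, counted from the reactant at its lowest located minimum, by 4.3 kcal/mol, both in electronic energy in the gas phase.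

The remaining level is ωB97M-V/def2-TZVP, and the saddle point there lies at a barrier of 32.8 kcal/mol in electronic energy above the reactant at its lowest located minimum at ωB97M-V/def2-TZVP//B3LYP-D3(BJ)/def2-SVP in the gas phase. Across the step this level has a -12.2 kcal/mol reaction energy in electronic energy between the separate, relaxed molecules of the two sides at ωB97M-V/def2-TZVP//B3LYP-D3(BJ)/def2-SVP in the gas phase. Set against B3LYP-D3(BJ)/def2-SVP, ωB97M-V/def2-TZVP//B3LYP-D3(BJ)/def2-SVP raises the barrier, counted from the reactant at its lowest located minimum, by 4.5 kcal/mol, both in electronic energy in the gas phase.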